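`C1[C@@H]2[C@H]3N2[C@@H]1[C@H:4]3[OH:6]`

The bonds to be made and broken sit on the named atoms H6, H4, C4 and O6 of `C1[C@@H]2[C@H]3N2[C@@H]1[C@H:4]3[OH:6]>>[H][H].C1[C@@H]2[C@H]3N2[C@@H]1[C:4]3=[O:6]`. The bonds that change in this step: a hydrogen-hydrogen bond forms, a carbon-hydrogen bond breaks, a hydrogen-oxygen bond breaks and a carbon-oxygen single bond becomes a double bond; the members of its class, steps that start from one molecule, drawn from two public data sets and recomputed here, share this pattern. The class takes in which changing bonds share an atom and leaves out all else in a structure; in size the members go up to 9 non-hydrogen atoms.

Note to self, by label: C4-H4 and O6-H6 break, H6-H4 forms, and O6-C4 rises to a double bond. The reactant is a tricyclic secondary alcohol with seven non-hydrogen atoms: five carbons, one nitrogen and the oxygen O6. The nitrogen carries no hydrogen and is bonded to three ring carbons. Two of these are also bonded to each other, which gives a three-membered ring with the nitrogen. The third is bonded to C4 and to the one methylene carbon of the cage. C4 belongs to a four-membered ring with the nitrogen, and a second four-membered ring runs through the nitrogen and the methylene carbon. C4 bears O6, H4 and two ring methine carbons, each of them bonded to the nitrogen. O6 bears H6 and C4. At the saddle point the reacting atoms C4, O6, H6 and H4 form a ring of four atoms. The products are dihydrogen and a ketone, in which C4 bears a doubly bonded O6 and its two ring carbons.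

Gas phase, electronic energies, barriers from the minimum at the reactant end of the path; the geometries come from B3LYP-D3(BJ)/def2-SVP. -1.8 kcal/mol: by so much this step's barrier moves from M06-2X/def2-TZVP, 91.1 kcal/mol, to ωB97M-V/def2-TZVP, 89.3 kcal/mol. Over 106 steps of the class, computed alike, that change has a median of -1.8 kcal/mol; its middle eight tenths run from -2.7 kcal/mol to -1.4 kcal/mol: this step lies inside that span. For a next step of this class computed alike, add the class's median to its barrier at M06-2X/def2-TZVP and allow 0.9 kcal/mol either way for the barrier at ωB97M-V/def2-TZVP: it held in eight of ten or more of these steps. If nothing is added, this step's barrier at M06-2X/def2-TZVP is 1.8 kcal/mol off the one at ωB97M-V/def2-TZVP; adding the median gives 89.3 kcal/mol and leaves 0.0 kcal/mol: within the allowance. This step is itself among the 106 steps counted.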